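Which way round do `Fc1cccc([N:1]=[N+:3]=[N-:8])c1` and `CS(=O)(=O)/[CH:7]=[CH:4]/C` join, and what tells the two ways apart?

Let us begin with the bonds. Two new bonds have to be made, one to each of the alkene carbons C7 and C4, and C4-C7 drops to a single bond, as does N1-N3; no bond is drawn as breaking. Read the labels off the azide: N1 carries the fluorophenyl ring, N3 stands in the middle of the chain, and N8 is the terminal nitrogen. On the alkene, C7 carries the methylsulfonyl group and C4 carries the methyl group. These atoms can be paired in two ways, and each pairing gives a drawn ring of five atoms, three nitrogens and two carbons.

On the methylsulfonyl-bearing carbon at terminal nitrogen path, N8-C7 forms and N1-C4 forms: `Fc1cccc([N:1]=[N+:3]=[N-:8])c1.CS(=O)(=O)/[CH:7]=[CH:4]/C>>CS(=O)(=O)[C@H:7]1[N:8]=[N:3][N:1](c2cccc(F)c2)[C@@H:4]1C`. Its product is `C[C@@H:4]1[C@@H:7](S(C)(=O)=O)[N:8]=[N:3][N:1]1c1cccc(F)c1`, in which the sulfonyl-bearing carbon is joined to a doubly bonded nitrogen and the methyl-bearing carbon to the nitrogen with the aryl ring. On the methylsulfonyl-bearing carbon at substituted nitrogen path, N1-C7 forms and N8-C4 forms: `Fc1cccc([N:1]=[N+:3]=[N-:8])c1.CS(=O)(=O)/[CH:7]=[CH:4]/C>>CS(=O)(=O)[C@H:7]1[N:1](c2cccc(F)c2)[N:3]=[N:8][C@@H:4]1C`. Its product is `C[C@H]1N=NN(c2cccc(F)c2)[C@@H]1S(C)(=O)=O`, with the two carbons trading places.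

Three things are open. How far have the forming bonds come at each transition state? How high is each barrier? And what distinguishes the two transition states?

Before we walk up either path, a word on terms: by bond order is meant the Wiberg bond order in the IAO basis, by charge the IAO charge, at B3LYP-D3(BJ)/def2-SVP. Take the pairing with the sulfonyl-bearing carbon at the terminal nitrogen to its transition state. The two forming bonds have made 33% of their change in bond order on average at the transition state of the methylsulfonyl-bearing carbon at terminal nitrogen path, and N8-C7 and N1-C4 are about equally far along at the transition state of the methylsulfonyl-bearing carbon at terminal nitrogen path. Now turn to the other pairing, whose transition state holds the reacting atoms in a ring of five atoms. The two forming bonds have made 40% of their change in bond order on average at the transition state of the methylsulfonyl-bearing carbon at substituted nitrogen path.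

Both paths start from the same two molecules, and that lets us set their barriers side by side. One note on energies: the setting, unless another is named: electronic energy, ωB97M-V/def2-TZVP//B3LYP-D3(BJ)/def2-SVP, the gas phase, with a barrier measured from the separated molecules. How high are the two barriers? From the methylsulfonyl-bearing carbon at substituted nitrogen path to the methylsulfonyl-bearing carbon at terminal nitrogen path the barrier in electronic energy above the separated molecules at ωB97M-V/def2-TZVP//B3LYP-D3(BJ)/def2-SVP in the gas phase goes down by 1.5 kcal/mol, from 20.0 kcal/mol to 18.5 kcal/mol. The methylsulfonyl-bearing carbon at terminal nitrogen path is favoured over the methylsulfonyl-bearing carbon at substituted nitrogen path, of the paths computed.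

Now ask what differs at the two transition states. How evenly do the two new bonds grow on each path? The synchronicity at the transition state of the methylsulfonyl-bearing carbon at substituted nitrogen path, 0.88, is smaller than that at the transition state of the methylsulfonyl-bearing carbon at terminal nitrogen path, 0.99. Where do the transition states stand along their paths? The transition state is early in both paths.

Then the charges, starting with the two alkene carbons, where the pairing differs. The calculation puts a charge of -0.40 e on C7 at the transition state of the methylsulfonyl-bearing carbon at terminal nitrogen path, and beside it a charge of -0.05 e on C4. For the rival pairing the two atoms carry a charge of -0.35 e on C7 at the transition state of the methylsulfonyl-bearing carbon at substituted nitrogen path and a charge of -0.11 e on C4. At the azide ends, the two paths are about the same in the charge on N1 and the charge on N8, all at the transition state.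

What about the two products? The reaction energy in electronic energy between the separate, relaxed molecules of the two sides at ωB97M-V/def2-TZVP//B3LYP-D3(BJ)/def2-SVP in the gas phase on the methylsulfonyl-bearing carbon at substituted nitrogen path, -30.6 kcal/mol, and that on the methylsulfonyl-bearing carbon at terminal nitrogen path, -31.4 kcal/mol, are about the same. One more pair of barriers completes the comparison. The barrier in electronic energy above the separated molecules at B3LYP-D3(BJ)/def2-SVP in the gas phase on the methylsulfonyl-bearing carbon at substituted nitrogen path, 11.8 kcal/mol, and that on the methylsulfonyl-bearing carbon at terminal nitrogen path, 11.3 kcal/mol, are about the same.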